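What happens when `O=C=CCl` meets `CC=O`, and how high is the barrier?

Let us begin with what the drawing tells us, atom by atom. In `O=[C:2]=[CH:6]Cl`, C2 carries a terminal oxygen and is double-bonded to C6, and C6 carries the chlorine and one hydrogen. In `C[CH:5]=[O:8]`, C5 carries the methyl group and one hydrogen, and it is double-bonded to O8. The product `C[C@@H:5]1[O:8][C:2](=O)[C@H:6]1Cl` has a four-membered ring. Read round that ring and you meet C5, C6, C2 and O8, and then C5 again. The chlorine stays on C6, the methyl group stays on C5, and the terminal oxygen on C2 remains a carbonyl oxygen. Two bonds form, C6-C5 and C2-O8. C6-C2 drops to a single bond, and C5-O8 drops to a single bond.

Here is what a forecaster expected from the structures alone. The forecaster reasoned that C2 should be strongly electrophilic between its oxygen and its double bond. The forecaster thought that the chlorine on C6 would make C2 still more electron-poor. O8 with its lone pairs was expected to be the best nucleophile present. The path should then begin with O8 attacking C2. That attack would leave a zwitterion-like distribution of charge, with C6 enolate-like and C5 oxocarbenium-like. Only then would C6 swing toward C5 to close the carbon-carbon bond. The forecaster concluded that the C2-O8 change should come well before the C6-C5 change. The forecaster pictured two stages on a path through one transition state. The forecaster judged that this transition state would be central, with the C6-C5 distance still long. The forecaster reasoned that no solvent would stabilise the separated charge, and it thought the activated partners would moderate the barrier.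

Now let us follow the reaction itself, from the reactant end to the product end, and settle the conventions on the way. The level is B3LYP-D3(BJ)/def2-SVP in the gas phase and the energies are given in electronic energy, unless something else is named; a barrier is counted from the complex of the two partners. Bond orders are Wiberg bond orders in the IAO basis and charges are IAO charges.

Where on the path does the transition state lie? The transition state comes at 29% of the stretch of the path in which the bonds change. The blind forecast that the transition state would be central does not hold: judged by how far the bond changes have come, the transition state is early.

Now look at the molecule at that spot, and keep your eye on the two new bonds, the pair C6 and C5 and the pair C2 and O8. 29% into the stretch of the path in which the bonds change, the electronic energy at B3LYP-D3(BJ)/def2-SVP in the gas phase stands at 19.9 kcal/mol above the complex of the two partners; C6-C5 is 2.44 Å long (bond order 0.26), C2-O8 is 1.67 Å long (0.54).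

How high is that summit, then? The step carries a 19.9 kcal/mol barrier in electronic energy above the complex of the two partners at B3LYP-D3(BJ)/def2-SVP in the gas phase. Beside it stands a 22.4 kcal/mol barrier in electronic energy above the complex of the two partners at ωB97M-V/def2-TZVP//B3LYP-D3(BJ)/def2-SVP in the gas phase. On the height of the climb, the blind forecast of 27.0 kcal/mol for the barrier in electronic energy above the complex of the two partners at B3LYP-D3(BJ)/def2-SVP in the gas phase came out 7.1 kcal/mol too high.

Your next question should be about the two new bonds: do they change together or one after the other? C2-O8 reaches half of its change at 30% of the stretch of the path in which the bonds change, and C6-C5 reaches half of its change at 43% of that stretch. As for the sequence of the two bonds, the blind forecast that C2-O8 would change before C6-C5 along the path has the numbers leaning in its favour: they put C2-O8 ahead, though not by enough on every measure for a firm call.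

Let us walk on to the product end, where the ring of the drawing stands complete, and look at the same two bonds once more. 100% into the stretch of the path in which the bonds change, the electronic energy at B3LYP-D3(BJ)/def2-SVP in the gas phase stands at 16.1 kcal/mol below the complex of the two partners; C6-C5 is 1.62 Å long (bond order 0.93), C2-O8 is 1.37 Å long (1.00).

What shape does the whole path have? The blind forecast that the path would run in two stages does not hold: the path has a single stage.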